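`[H]/N=[C:6]1/[NH:7][C:11](=O)[N:10]1N>>N[N:10]=[C:11]=O.N=[C:6]=[NH:7]` is the first reaction and `N/[C:2](=[N:4]\O)[CH2:8][CH:3]=O>>N[C:2]([N:4](O)[CH:3]=O)=[CH2:8]` is the second reaction. Do the two barriers keep their order and their distance from each other on the way from electronic energy to free energy?

The reactant of the first reaction, `[H]/N=[C:6]1/[NH:7][C:11](=O)[N:10]1N`, is a ring of four atoms in which carbon and nitrogen alternate: C6, N7, C11 and N10. C6 carries an exocyclic imine group, a nitrogen with one hydrogen that is joined to C6 by a double bond. N7 carries a hydrogen. C11 is a carbonyl carbon, and N10 carries an amino group. Every bond of the ring is drawn single. Two ring bonds that lie opposite each other are cut: N10-C6 breaks, and N7-C11 breaks. The two ring bonds that remain hold one fragment each: N7-C6 rises to a double bond, and N10-C11 rises to a double bond. The ring is gone at the end, and two open molecules stand in its place. `N[N:10]=[C:11]=O` is an isocyanate with the amino group on N10; its C11 has a double bond on each side, one to N10 and one to the oxygen. `N=[C:6]=[NH:7]` is the parent carbodiimide; its C6 has a double bond to N7 and keeps the double bond to the formerly exocyclic nitrogen. Each product thus holds a cumulated pair of double bonds, which the reactant lacks.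

The reactant of the second reaction, `N/[C:2](=[N:4]\O)[CH2:8][CH:3]=O`, is an open chain. C2 carries an amino group, a double bond to N4 and a single bond to the methylene carbon C8. N4 carries a hydroxyl group, so that C2 and N4 with their substituents make up an amidoxime. C8 is joined to C3, the carbon of an aldehyde group. The formyl group moves from carbon to nitrogen: C8-C3 breaks, and C3-N4 forms. The two bonds that link the old and the new site of the formyl group change in turn: C8-C2 rises to a double bond, and C2-N4 drops to a single bond. In the product, `N[C:2]([N:4](O)[CH:3]=O)=[CH2:8]`, N4 holds three substituents: the hydroxyl group, the formyl group and C2. C3 is now bonded to nitrogen and is the carbonyl carbon of a formamide. C8 is the terminal methylene end of a new carbon-carbon double bond, and C2, the other end, keeps its amino group.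

Some things are alike in the two drawings. Each reactant has seven atoms other than hydrogen, each has a carbonyl group that is still there at the end, and each has a carbon-nitrogen double bond and an amino group. In both, the reacting atoms form a ring of four atoms at the transition state, and four bonds among these atoms change. Other things differ. The reactant of the first reaction holds two carbons, four nitrogens and one oxygen; the reactant of the second reaction holds three carbons, two nitrogens and two oxygens. The four reacting atoms of the first reaction are already joined in a ring in the drawn reactant, while those of the second reaction are a stretch of an open chain. The first reaction has two bonds that break and none that forms; the second reaction has one of each. Counting molecules and reacting atoms, the first reaction turns one molecule into two, the second reaction one into one; in neither is a hydrogen among the atoms whose bonds form or break.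

Each barrier is counted from the minimum at the reactant end of the path; all stand at ωB97M-V/def2-TZVP on geometries from B3LYP-D3(BJ)/def2-SVP in the gas phase. Temperature 298.15 K; zero-point and thermal terms from the frequencies at B3LYP-D3(BJ)/def2-SVP. From electronic energy to free energy, the first reaction's barrier in kcal/mol reads 45.6, 41.9 (zero-point energy added), 42.6 (enthalpy), 40.9 (free energy, harmonic, 1 atm), 41.1 (free energy, low modes after Grimme, 1 M). The barrier of the second reaction, kind by kind, in kcal/mol: 44.6 (electronic energy), 43.2 (with zero-point energy), 42.9 (enthalpy), 44.1 (free energy, harmonic, 1 atm), 43.7 (free energy, low modes after Grimme, 1 M).

What does the zero-point energy do to each barrier? In the calculation, zero-point energy shifts the first reaction's barrier by -3.7 kcal/mol and the second reaction's by -1.4 kcal/mol; 2.3 kcal/mol lies between the two steps, and the lower one is the first reaction's. What follows on the way from enthalpy to free energy? Here going from enthalpy to free energy (harmonic, 1 atm) moves the second reaction's barrier by +1.2 kcal/mol and the first reaction's by -1.7 kcal/mol: the second reaction's step is the higher by 2.9 kcal/mol. Where do the two zero-point steps stand among other computed reactions of their own kind? For the ring that falls apart, -3.7 kcal/mol is the first reaction's zero-point step; the 1,588 computed reactions in which one molecule ends as more have a median of -4.2 kcal/mol, with the first tenth at -6.1 kcal/mol and the last at -2.3 kcal/mol: it lies between the two tenths. For the formyl shift, among the 5,363 computed reactions in which one molecule stays one the zero-point step has a median of -2.2 kcal/mol and its first and last tenth at -3.9 kcal/mol and -0.9 kcal/mol: the second reaction's, -1.4 kcal/mol, lies between these two tenths. The fifth kind of energy also changes the standard state. From 1 atm to 1 M neither free-energy barrier moves: in each reaction one species becomes one saddle point. The opening question can now be taken up: the first reaction's barrier is the higher by 1.0 kcal/mol in electronic energy and the lower by 2.6 kcal/mol in free energy (low modes after Grimme, 1 M): the two have changed places. How do the two zero-point steps compare with those of other pairs of this kind? As in 66 of 100 pairs of this kind, the reaction whose molecule ends as more has the lower zero-point step.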